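The drawn reaction is `[CH:9](=[CH:4]\C(Nc1ncccc1)=O)/c1cc(ccc1)OC.[CH:7]1=[CH:2]C[CH:1]=[CH:5]1.c1c(cc(C(F)(F)F)cc1C(F)(F)F)NC(NC1CCCCC1)=S>>c1ccnc(c1)NC(=O)[C@@H:4]1[C@H:9]([C@@H:1]2[CH:5]=[CH:7][C@H:2]1C2)c1cccc(c1)OC.C1CC(NC(Nc2cc(cc(c2)C(F)(F)F)C(F)(F)F)=S)CCC1`. On the left stand the substrate, the cyclopentadiene and the aryl cyclohexyl thiourea, and the thiourea appears unchanged on the right. In the substrate, the alkene joins C9, which carries the methoxyphenyl ring, to C4, which carries the amide carbonyl group. The amide nitrogen bears a pyridine ring. In the cyclopentadiene, the double bonds are C1-C5 and C7-C2, with the single bond C5-C7 between them. C9-C1 and C4-C2 form. C9-C4, C1-C5 and C7-C2 each drop to a single bond, and C5-C7 becomes a double bond. As drawn, the step is a Diels-Alder reaction of an unsaturated carbonyl compound with a thiourea beside it.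

The forecaster had the drawings, the changing bonds, the method and what was asked, but no number. The forecaster reasoned that cyclopentadiene should be very reactive because its ends were locked close together in the required shape. The substrate should be a less favourable partner, with only one moderately withdrawing amide group. The forecaster also expected the aryl ring on C9 to lose its conjugation with the alkene, at a cost to the step. The two nitrogen-hydrogen groups of the thiourea should bind the amide carbonyl oxygen and offset part of that penalty. From these points the forecaster inferred a figure for the barrier. The forecaster reasoned that C9 would hold the largest acceptor orbital coefficient of the bound alkene. It expected the aryl group to hinder C9 and moderate that preference. The forecaster expected unequal forming bonds at the transition state, with C9-C1 the shorter and C4-C2 the longer.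

Now the energies. Structures and energies rest on OrbMol v2, a neural network potential. The potential approximates ωB97M-V/def2-TZVPD. Energies and geometries both carry a correction from a small network trained on similar steps at the potential's target DFT level. The zero is the minimum at the start of the path, in gas-phase electronic energy; at the start of the path the molecules form a single complex. For the step as drawn, the calculation yields a barrier that comes to 18.7 kcal/mol, and the blind guess of 18.0 kcal/mol for the barrier ended up 0.7 kcal/mol too low. The step also carries a -20.7 kcal/mol reaction energy from one end of the path to the other, where the products lie together as one complex. The start is one located arrangement of the partners, in one conformer, which need not be the lowest.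

Next come the bonds themselves. The Wiberg bond orders come from GFN2-xTB. The two new bonds appear with C9-C1 with a bond order of 0.36 at the saddle and C4-C2 with a bond order of 0.27. The alkene of the substrate shows C9-C4 with a bond order of 1.41. The diene carbons show C1-C5 with a bond order of 1.44, C5-C7 with a bond order of 1.40 and C7-C2 with a bond order of 1.48. For the finished bonds the calculation finds C9-C1 at 1.57 Å at the path's product end and C4-C2 at 1.57 Å at the product end of the path.

The geometry of the saddle point comes last. The optimised structure shows a C9-C1 separation of 2.12 Å at the transition state, and the forecast of 2.12 Å for C9-C1 proved right to the printed digit. The other new bond shows C4-C2 of length 2.28 Å at the transition state, and the forecast of 2.44 Å for C4-C2 was 0.16 Å too long. The drawing leaves out a hydrogen bond from a hydrogen on nitrogen of the aryl cyclohexyl thiourea to a carbonyl oxygen, present at all three points. A hydrogen bond that is not drawn joins another hydrogen on nitrogen of the aryl cyclohexyl thiourea to a carbonyl oxygen at the saddle point and at the end. The carbonyl group on the alkene lies under the diene (endo), and the other approach is not told here.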